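Student: In `C[C:6](N)(C[OH:2])[CH2:8]O`, what has to happen for it to give `CC1(N)CO1` and `CO`, and how high is the barrier?

Look at the groups around the reacting atoms. C6 is a quaternary carbon that carries a methyl group, an amino group and two hydroxymethyl arms. One arm holds the hydroxyl O2-H2, with a methylene carbon between O2 and C6. The other arm is C8, which bears its own hydroxyl group. With labels the reactant reads `C[C:6](N)(C[OH:2])[CH2:8]O`. Four bonds change. The bond C6-C8 breaks and O2-H2 breaks. The bond C8-H2 forms and gives methanol. The bond C6-O2 forms and closes the three-membered ring of the epoxide. At the transition state the reacting atoms form a ring of four atoms.

What would one say from the drawings alone? The forecaster reasoned that cleaving a plain carbon-carbon single bond in a saturated molecule through a four-centre array should be very costly. It thought that the amino group on C6 could ease positive charge there, but it expected the barrier to stay very high all the same. The forecaster pictured the hydrogen caught between oxygen and carbon, with both of its bonds stretched well beyond their normal lengths. The forecaster judged that the loss of the bond to oxygen would be slightly further along than the making of the bond to carbon.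

Bond orders (Wiberg, IAO basis) and IAO charges are ours, at B3LYP-D3(BJ)/def2-SVP on the geometries of the RGD1 data set. The saddle point and the energies are that set's own: electronic energies at B3LYP-D3/TZVP in the gas phase, each side as the set optimised it, each molecule on its own. The set assigned the saddle point to this reaction with a trained classifier, and it reports no path followed from it at a DFT level.

The optimised saddle point has lengths of 1.40 Å for C8-H2 and 2.36 Å for C6-O2 and 1.24 Å for O2-H2 and 2.53 Å for C6-C8 at the transition state. For the new bond to hydrogen, the forecast of 1.38 Å for C8-H2 was 0.02 Å too short, which counts as a hit. The forecast of 1.30 Å for O2-H2 was 0.06 Å too long, which counts as a hit.

How far has each bond come? Among the heavy atoms, C6-C8 has made 77% of its change in bond order, and C6-O2 has made 12% of its change in bond order. The comparison of these two is plain: at the transition state, C6-O2 is less advanced than C6-C8. Around the hydrogen, C8-H2 has made 48% of its change in bond order at the transition state, and O2-H2 has made 47% of its change in bond order. On this pair, the blind forecast that O2-H2 would be further along than C8-H2 at the transition state stays open: the calculation does not settle it. Over all four bonds, the four forming and breaking bonds have made 46% of their change in bond order on average at the transition state, and the saddle point is central.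

Now the energies. The calculation finds a 64.4 kcal/mol barrier above the reactant. As to that height, the blind forecast of 95.0 kcal/mol for the barrier was 30.6 kcal/mol too high. Comparing the two sides yields a reaction energy that comes to 30.2 kcal/mol. For the back reaction there is a reverse barrier above the separate products that comes to 34.2 kcal/mol.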